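Read the drawing before trusting any figure: `COC(=O)C[C:8]#[N+:1][S-:6].CCS(=O)(=O)[C:7]#[N:9]>>CCS(=O)(=O)[c:7]1[s:6][n:1][c:8](CC(=O)OC)[n:9]1`. C8 bears a methylene group that leads to the ester group, and N1 joins C8 to S6. C7 bears the sulfonyl group with its ethyl chain, and N9 is the terminal nitrogen bound to C7. Here partner A is `COC(=O)C[C:8]#[N+:1][S-:6]`, which bears N1, S6 and C8, and partner B is `CCS(=O)(=O)[C:7]#[N:9]`, which bears C7 and N9. As drawn, from left to right, this step is a 1,3-dipolar cycloaddition of a nitrile sulfide to a cyano group.

Two bonds form, C8-N9 and S6-C7. The product is drawn with a five-membered ring. What has to be known next? A sceptic wants the geometry at the saddle point, then the state of each new bond, then the fate of the triple bonds C8-N1 and N9-C7, and only then the cost.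

What marks the structure as a saddle point? It has a single imaginary frequency of 233i cm-1. Its geometry shows 2.35 Å for C8-N9 and 2.41 Å for S6-C7 at the transition state. For comparison, the path ends with C8-N9 measuring 1.38 Å at the product end of the path and S6-C7 measuring 1.74 Å.

Distances alone leave the state of the bonding open. For that measure, the bond orders are of Wiberg's kind, in the IAO basis and the charges are IAO charges, at B3LYP-D3(BJ)/def2-SVP. C8-N9 stands at 12% of its change in bond order at the transition state, and S6-C7 stands at 24% of its change in bond order. The two forming bonds have made 18% of their change in bond order on average, and the transition state is early. And the old triple bonds? The saddle point has a bond order of 2.33 for C8-N1 at the transition state and a bond order of 2.59 for N9-C7.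

Which partner gives electrons? Charges answer this directly: partner A has given up 0.26 e of charge at the transition state, and partner B has taken up 0.26 e of charge at the transition state. Does S6 take part in that flow? The atom carries -0.08 e on S6 at the reactant end of the path and then 0.08 e on S6 at the transition state.

Energies come next: unless the sentence names something else, read every energy as electronic energy at B3LYP-D3(BJ)/def2-TZVP on geometries from B3LYP-D3(BJ)/def2-SVP in the gas phase and every barrier as measured from the separated molecules. Do the frontier orbitals point the same way as the charges? Here the gap from the HOMO of partner A to the LUMO of partner B at B3LYP-D3(BJ)/def2-SVP, 4.6 eV, is smaller than the gap from the HOMO of partner B to the LUMO of partner A at B3LYP-D3(BJ)/def2-SVP, 8.5 eV.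

What does it cost to bend each partner into shape? The bill for one molecule is 11.9 kcal/mol of electronic energy to distort partner A into its transition-state shape at B3LYP-D3(BJ)/def2-SVP in the gas phase. The bill for the other is 5.8 kcal/mol of electronic energy to distort partner B into its transition-state shape at B3LYP-D3(BJ)/def2-SVP in the gas phase. Against these stands an electronic interaction energy of -25.0 kcal/mol between the two distorted partners at the transition state at B3LYP-D3(BJ)/def2-SVP in the gas phase.

How high is the barrier, then? The step has a barrier of 3.8 kcal/mol in electronic energy above the complex of the two partners at B3LYP-D3(BJ)/def2-TZVP//B3LYP-D3(BJ)/def2-SVP in the gas phase. The same saddle point carries a barrier of -3.1 kcal/mol in electronic energy above the separated molecules at B3LYP-D3(BJ)/def2-TZVP//B3LYP-D3(BJ)/def2-SVP in the gas phase. The minus sign means that the saddle point lies below the separated molecules, which first bind to a complex 6.9 kcal/mol below them.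

Where does the step end? The drawn reaction closes with a -61.4 kcal/mol reaction energy in electronic energy between the separate, relaxed molecules of the two sides at B3LYP-D3(BJ)/def2-TZVP//B3LYP-D3(BJ)/def2-SVP in the gas phase.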